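I start with what the forecaster had in front of it. It saw the structures, the bonds that change, the level and the medium. It saw no number from the calculation. So I look at the same drawing, and I look at nothing else yet.

Here is the step: `CC(C)(C)[C:5]1=[C:2](Cl)[C:9](=O)[C:8](=[O:6])[N:1]1C>>CC(C)(C)/[C:5](=[N:1]\C)[C:2](Cl)=[C:9]=O.[C-:8]#[O+:6]`.

The step drawn here, read from left to right, is a loss of carbon monoxide from a pyrrole-2,3-dione to an imidoylketene.

What can I read off directly? The reactant is a five-membered ring. N1 carries a methyl group. C5 carries the tert-butyl group. C2 carries the chlorine. C8 and C9 are neighbouring carbonyl carbons, and O6 sits on C8. Two bonds break: N1-C8 and C8-C9. C8 leaves with O6 as carbon monoxide, and C8-O6 rises to a triple bond. N1-C5 rises to a double bond. C2-C5 drops to a single bond. C9-C2 rises to a double bond. That gives the ketene in the open-chain product.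

Now the forecaster's reasoning. The forecaster reasoned that a bond between two carbonyl carbons would be weak. It expected C8-C9 to be long at the transition state. The forecaster argued that the amide bond N1-C8 would be stiffened by donation from the nitrogen lone pair. That donation should keep N1-C8 short at the transition state. The forecaster judged that this loss of carbon monoxide would need heat and would be thermally accessible. It reasoned that the amide nitrogen would raise the cost relative to an oxygen analogue. The forecaster concluded with one figure for the barrier. The forecaster thought the product pair would be mildly endothermic on the electronic surface. It expected a central transition state from that.

I set all of this down and turn to the calculation.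

The setting, unless another is named: electronic energy, ωB97M-V/def2-TZVP//B3LYP-D3(BJ)/def2-SVP, the gas phase, with a barrier measured from the reactant at its lowest located minimum.

The search ends at a saddle point with a single imaginary frequency of 216i cm-1. I take the amide bond now. The calculation has an N1-C8 distance of 1.40 Å at the reactant end of the path and then an N1-C8 distance of 2.18 Å at the transition state. The forecast of 1.60 Å for N1-C8 proved 0.58 Å too short.

I move on to the bond between the two carbonyl carbons. Here I read a C8-C9 distance of 1.55 Å at the reactant end of the path and then a C8-C9 distance of 2.32 Å at the transition state. The forecast of 2.05 Å for C8-C9 proved 0.27 Å too short.

Energy comes next. What separates the two ends of the step? The calculation puts a reaction energy of 38.8 kcal/mol at ωB97M-V/def2-TZVP//B3LYP-D3(BJ)/def2-SVP in the gas phase, in electronic energy, between the separate, relaxed molecules of the two sides between them. At this level, the step is more endothermic than the forecaster expected.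

How high is the climb? I find a barrier of 52.2 kcal/mol at ωB97M-V/def2-TZVP//B3LYP-D3(BJ)/def2-SVP in the gas phase, in electronic energy, above the reactant at its lowest located minimum. The blind forecast of 34.0 kcal/mol for the barrier in electronic energy above the reactant at its lowest located minimum at ωB97M-V/def2-TZVP//B3LYP-D3(BJ)/def2-SVP in the gas phase proved 18.2 kcal/mol too low.

I still want to know what the saddle point looks like inside. One convention comes before that: bond orders are Wiberg bond orders in the IAO basis and charges are IAO charges, at B3LYP-D3(BJ)/def2-SVP.

I begin with the two breaking bonds, and I read an N1-C8 bond order of 0.26 at the transition state and a C8-C9 bond order of 0.19. Around the remaining chain of atoms I read an N1-C5 bond order of 1.76, a C9-C2 bond order of 1.52 and a C2-C5 bond order of 1.08. The departing fragment shows a C8-O6 bond order of 2.35.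

Now the charges. C8 has a charge of 0.38 e on C8 at the reactant end of the path and then a charge of 0.17 e on C8 at the transition state. C9 has a charge of 0.30 e on C9 at the reactant end of the path and then a charge of 0.43 e on C9 at the transition state.

What does the motion across the saddle point look like? N1-C8 makes up 40% of the stretching of the two breaking bonds in the imaginary mode, and C8-C9 makes up 60% of the stretching of the two breaking bonds in the imaginary mode.

I check the shape of the path. Along the path the bonds change in one stage. The saddle point carries a synchronicity of 1.00 at the transition state.

How far have the two breaking bonds come? N1-C8 has made 78% of its change in bond order at the transition state, and C8-C9 has made 78% of its change in bond order. The blind forecast that the transition state would be central does not hold: the saddle point is late.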